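Question: which bonds change when `CC#N` adds to `C#CN(C)C` to give `C#C/N=C(/C)N(C)C`, how does the saddle point look, and how high is the barrier?

Read the structures as drawn. In `C[C:6]#[N:5]` the cyano carbon C6 bears a methyl group and is triply bonded to N5. In `C#[C:8][N:2](C)C` the nitrogen N2 carries two methyl groups and the alkyne carbon C8, whose other neighbour is the terminal alkyne carbon. In `C#[C:8]/[N:5]=[C:6](/C)[N:2](C)C` N2 sits on C6 and the ethynyl group sits on N5. So N2-C6 forms, C8-N5 forms and N2-C8 breaks, while C6-N5 drops to a double bond. The reacting atoms N2, C6, N5 and C8 form a ring of four atoms at the transition state.

The forecaster reasoned that the lone pair on N2 would attack the cyano carbon C6. It reasoned that N5 would then pick up C8 as that carbon leaves N2. Substitution at an alkyne carbon was thought to be hard, so the forecaster expected the ethynyl group to shift late. The forecaster therefore expected N2-C6 to be nearly formed at the saddle point, and it expected the C8-N5 contact to be long there. For the barrier, the forecaster argued that a neutral four-centre insertion into a strong bond should cost a great deal. It thought that the donor nitrogen and the polar cyano group would give some relief.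

Bond orders (Wiberg, IAO basis) and IAO charges are ours, at B3LYP-D3(BJ)/def2-SVP on the geometries of the RGD1 data set. The saddle point and the energies are that set's own: electronic energies at B3LYP-D3/TZVP in the gas phase, each side as the set optimised it, each molecule on its own. The set assigned the saddle point to this reaction with a trained classifier, and it reports no path followed from it at a DFT level.

The optimised saddle point has 1.67 Å for N2-C6 and 1.95 Å for C8-N5 and 1.47 Å for N2-C8 at the transition state. For the new bond to the cyano carbon, the forecast of 1.55 Å for N2-C6 was 0.12 Å too short, which counts as a hit. The forecast of 1.95 Å for C8-N5 was exactly right, which counts as a hit. The bond orders tell how far each bond has come: N2-C6 has made 59% of its change in bond order, and C8-N5 has made 33% of its change in bond order. For the breaking bond, N2-C8 has made 23% of its change in bond order. Comparing the two forming bonds: the blind forecast that N2-C6 would be further along than C8-N5 at the transition state holds: at the transition state, C8-N5 is less advanced than N2-C6. As to where the saddle point lies between the two sides, the transition state is early.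

Now the energies. The calculation finds a barrier of 60.4 kcal/mol above the separate reactants. Against that figure, the blind forecast of 66.0 kcal/mol for the barrier was 5.6 kcal/mol too high. The two sides compare through a reaction energy that comes to -9.7 kcal/mol. The way back has a reverse barrier of 70.1 kcal/mol above the product.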